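In `C[C:3](=[O:1])[C:6](C1OCCO1)=[C:9]=[O:10].C[C:2]#[CH:8]>>C[c:3]1[o:1][cH:8][c:2](C)[c:9](=[O:10])[c:6]1C1OCCO1`, the carbonyl carbon C3 carries a methyl group and O1, its neighbour C6 carries a five-membered ring with two oxygens, and C6 is double-bonded to the ketene carbon C9, which bears O10. On the alkyne, C2 carries a methyl group and C8 a hydrogen. Two bonds form, O1-C8 and C9-C2. In the drawn product, O1-C3 drops to a single bond, C3-C6 rises to a double bond, C6-C9 drops to a single bond and C2-C8 drops to a double bond. The product holds a six-membered ring. As drawn, from left to right, this step is a [4+2] cycloaddition of an alpha-oxoketene with an alkyne to a 4H-pyran-4-one.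

From the structures alone, the forecaster reasoned that the alkyne is a weak partner, having no heteroatom or conjugating substituent. The alkyne should also pay a geometric penalty in bending. The forecaster concluded that both points should enter the barrier. For the driving force, the forecaster reasoned that the triple bond and the cumulated ketene are both converted into ordinary bonds and a conjugated ring. Two strong new bonds at the cost of two pi bonds should make the reaction run downhill.

How high does the step climb, and where does it end? Unless something else is named, an energy here is an electronic energy at ωB97M-V/def2-TZVP on geometries from B3LYP-D3(BJ)/def2-SVP in the gas phase, and a barrier is counted from the complex of the two partners. The calculation places the saddle point at a barrier of 30.4 kcal/mol in electronic energy above the complex of the two partners at ωB97M-V/def2-TZVP//B3LYP-D3(BJ)/def2-SVP in the gas phase. As to the height, the blind forecast of 26.0 kcal/mol for the barrier in electronic energy above the complex of the two partners at ωB97M-V/def2-TZVP//B3LYP-D3(BJ)/def2-SVP in the gas phase came out 4.4 kcal/mol too low.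

The same structures can be recomputed with other methods. On the geometries optimised at B3LYP-D3(BJ)/def2-SVP, the saddle point's and those of the minima on both sides, the barrier in electronic energy above the complex of the two partners in the gas phase comes to 24.2 kcal/mol at B3LYP-D3(BJ)/def2-SVP, 27.6 kcal/mol at M06-2X/6-31G(d), 30.9 kcal/mol at M06-2X/def2-TZVP, 31.4 kcal/mol at ωB97X-D/6-311+G(d,p) and 30.4 kcal/mol at ωB97M-V/def2-TZVP. Against the geometry's own method, going from B3LYP-D3(BJ)/def2-SVP to M06-2X/6-31G(d)//B3LYP-D3(BJ)/def2-SVP, in electronic energy in the gas phase, raises the barrier, counted from the complex of the two partners, by 3.4 kcal/mol. In a second comparison, going from B3LYP-D3(BJ)/def2-SVP to M06-2X/def2-TZVP//B3LYP-D3(BJ)/def2-SVP, in electronic energy in the gas phase, raises the barrier, counted from the complex of the two partners, by 6.7 kcal/mol. In a third, going from B3LYP-D3(BJ)/def2-SVP to ωB97X-D/6-311+G(d,p)//B3LYP-D3(BJ)/def2-SVP, in electronic energy in the gas phase, raises the barrier, counted from the complex of the two partners, by 7.2 kcal/mol.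

Where does the step lead? The path shows a -49.7 kcal/mol reaction energy in electronic energy between the minima at the two ends of the path at ωB97M-V/def2-TZVP//B3LYP-D3(BJ)/def2-SVP in the gas phase. The step also has a -55.0 kcal/mol reaction energy in electronic energy between the minima at the two ends of the path at B3LYP-D3(BJ)/def2-SVP in the gas phase. The blind forecast of -55.0 kcal/mol for the reaction energy in electronic energy between the minima at the two ends of the path at ωB97M-V/def2-TZVP//B3LYP-D3(BJ)/def2-SVP in the gas phase came out 5.3 kcal/mol too low.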